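Which bonds have to change in `N(C(Nc1ccc(Cl)cc1)=O)c1ccc2c(CC[N:7](C2)CC)c1C(N)=O.[CH3:3][Br:2]>>CC[N@@+:7]1([CH3:3])CCc2c(ccc(NC(=O)Nc3ccc(Cl)cc3)c2C(N)=O)C1.[Br-:2]`? N7-C3 forms and C3-Br2 breaks. Read the structures with me. N7 sits in a six-membered ring and carries an ethyl group, so in the substrate it has three carbon neighbours. In the product C3 is its fourth neighbour, N7 bears a formal positive charge, and Br2 is a bromide ion. The step is a substitution of halide by a tertiary amine.

What do you want to know now? How high is the barrier of this step, and what does that phrase, the barrier, actually mean? Which kind of energy do you take, and from where do you count it? You need a convention before any number. Ours for this case: gas-phase electronic energy is meant, measured from the separate molecules, unless said otherwise. A neural network potential named OrbMol v2 gave both energies and geometries.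

How high is the saddle point, then? The step faces a barrier that comes to 23.5 kcal/mol in electronic energy above the isolated molecules. Does the number stay put if you change the kind of energy? Go from electronic energy to free energy. The treatment of low modes after Grimme gives each vibration an entropy between that of a harmonic oscillator and that of a free rotor, nearer the rotor the softer the vibration, while zero-point energy and enthalpy stay harmonic. Now the shift: on the scale of free energy (298 K, 1 atm, low modes treated after Grimme), the barrier counted from the isolated molecules lies 12.9 kcal/mol higher than in electronic energy. The step then faces a barrier that comes to 36.4 kcal/mol in free energy above the separated molecules. The path was followed from a single initial conformer.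

And the other question, from where do you count? You have two partners here, and that gives you a second zero. The same saddle point now shows a barrier that comes to 26.1 kcal/mol in electronic energy above the complex of both partners. How far apart are the two zeros? The electronic barrier is 2.6 kcal/mol higher from the two partners' complex than from the separate molecules. And in free energy? There the step shows a barrier that comes to 29.3 kcal/mol in free energy above the two partners' complex. The potential imitates ωB97M-V with def2-TZVPD.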